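`FC(F)(F)c1ccc(/[CH:7]=[CH:5]/[CH2:2][SiH3:6])cc1>>FC(F)(F)c1ccc([C@@H:7]([CH:5]=[CH2:2])[SiH3:6])cc1`

`N#CC/[CH:7]=[CH:5]/[CH2:2][SiH3:6]>>N#CC[C@H:7]([CH:5]=[CH2:2])[SiH3:6]`

The pair shown is made of two reactions of a single class: from left to right as drawn, a 1,3-silyl shift of an allylsilane each time.

One group is all that separates the two reactions: the 4-(trifluoromethyl)phenyl member has a 4-(trifluoromethyl)phenyl ring on C7, and the cyanomethyl member has a cyanomethyl group on that carbon. On the left-hand side of each stands an allylsilane, a chain of C2, C5 and C7 with the silicon Si6 on the end carbon C2. On the right-hand side stands its isomer, built on the same three carbons, with Si6 on C7. For both members the right-hand side has a new Si6-C7 bond, and the Si6-C2 bond is gone. C2-C5 rises to a double bond, and C5-C7 drops to a single bond. The varied group sits directly on C7 on both sides, so it stands on an atom whose bonds change: on the left-hand side C7 is an alkene carbon, and on the right-hand side it bears Si6. In the cyanomethyl member a methylene carbon links C7 to the cyano group. In the 4-(trifluoromethyl)phenyl member a ring carbon is bonded to C7, and the trifluoromethyl group stands on the opposite carbon of the ring.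

For both members the reaction energy is taken between the reactant and the product, each at its lowest located minimum, right-hand side less left-hand side; reaction energies are ranked with their signs, the more negative being the lower, and not ranked at 1.0 kcal/mol or less apart; neither the level nor the medium changes: each number is a reaction energy at B3LYP-D3(BJ)/def2-SVP in the gas phase; the same structures, optimised at B3LYP-D3(BJ)/def2-SVP, are used for both kinds of energy, and the harmonic frequencies come from that level; free energy is meant at 298.15 K, with each molecule as an ideal gas at 1 atm.

In electronic energy the 4-(trifluoromethyl)phenyl member shows a reaction energy of 6.5 kcal/mol, the cyanomethyl member one of 3.6 kcal/mol: a difference of 2.9 kcal/mol, and the cyanomethyl member lies lower.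

In free energy the reaction energy of the 4-(trifluoromethyl)phenyl member is 6.9 kcal/mol and that of the cyanomethyl member 3.9 kcal/mol; the difference comes to 3.0 kcal/mol, and the lower value belongs to the cyanomethyl member.

The difference, the cyanomethyl member's reaction energy less the 4-(trifluoromethyl)phenyl member's, is itself a reaction energy: that of a formal exchange, the cyanomethyl member's reaction run forwards and the 4-(trifluoromethyl)phenyl member's run backwards.

From electronic energy to free energy, +0.4 kcal/mol is the shift of the 4-(trifluoromethyl)phenyl member's reaction energy and +0.3 kcal/mol that of the cyanomethyl member's; with its sign, the difference is -2.9 kcal/mol before and -3.0 kcal/mol after the change, 0.1 kcal/mol apart.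

Within the class (241 counted pairs from 183 reactions), a reaction energy shifts by 0.4 kcal/mol in the median, a difference by 0.4 kcal/mol (sizes only); eight in ten differences change by 0.9 kcal/mol at most; for the 133 pairs that can be ranked in electronic energy, the ranking in free energy is the same in 111, reversed in none and too close to call in 22; this pair is part of that count.

For one more pair from the class, the difference in electronic energy is kept as the estimate in free energy, with 0.9 kcal/mol either way covering eight cases out of ten; the lower member stays the lower in 111 of 133 pairs that can be ranked; in this class one reaction energy alone shifts no more than a difference changes: 0.4 kcal/mol against 0.4 kcal/mol in the median; the 0.9 kcal/mol reflects how the differences scatter, not how accurate the harmonic treatment is.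

This pair's own difference changes by 0.1 kcal/mol between the two settings, within the rule's 0.9 kcal/mol; in electronic energy as in free energy, the lower reaction energy belongs to the cyanomethyl member.

How often such an estimate holds was counted on some computed cases of the class; for further cases it may hold less often.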